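The reactant `CC[C:2](=[O:9])/[CH:5]=[C:6](/C)[O:1][C:8](=O)CC#N` carries an ethyl group on C2, the carbonyl carbon that holds O9. C2 is joined to C5, which bears one hydrogen and a double bond to C6. C6 in turn carries a methyl group and O1, and O1 links it to C8, the carbonyl carbon of an acyl group whose methylene carries the cyano group. The product is `CC/[C:2]([O:9][C:8](=O)CC#N)=[CH:5]/[C:6](C)=[O:1]`. Its ethyl and methyl groups remain on C2 and C6, and the acyl group now stands on O9. As drawn, from left to right, this step is a 1,5-shift of an acyl group between the two oxygens of an enol ester of a 1,3-dicarbonyl compound. Comparing the two drawings, O9-C8 forms and O1-C8 breaks in the same step. C2-C5 rises to a double bond and C6-O1 rises to a double bond; O9-C2 drops to a single bond and C5-C6 drops to a single bond.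

The drawings leave the energies open. How high does the saddle point between these two structures lie, and what separates the two sides? How far do those numbers differ from one level of theory to another?

The saddle point and the minima on both sides were optimised at B3LYP-D3(BJ)/def2-SVP in the gas phase, and each further level named below is a single point on those geometries. Unless something else is named, an energy here is an electronic energy at B3LYP-D3(BJ)/def2-SVP in the gas phase, and a barrier is counted from the reactant at its lowest located minimum. The calculation finds a barrier of 10.7 kcal/mol in electronic energy above the reactant at its lowest located minimum at B3LYP-D3(BJ)/def2-SVP in the gas phase. For the step as a whole there is a 0.5 kcal/mol reaction energy in electronic energy between the separate, relaxed molecules of the two sides at B3LYP-D3(BJ)/def2-SVP in the gas phase.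

The single points open with a barrier of 10.5 kcal/mol in electronic energy above the reactant at its lowest located minimum at B3LYP/6-31G(d)//B3LYP-D3(BJ)/def2-SVP in the gas phase. Between the two sides this same treatment has a 0.7 kcal/mol reaction energy in electronic energy between the separate, relaxed molecules of the two sides at B3LYP/6-31G(d)//B3LYP-D3(BJ)/def2-SVP in the gas phase. Going from B3LYP-D3(BJ)/def2-SVP to B3LYP/6-31G(d)//B3LYP-D3(BJ)/def2-SVP, in electronic energy in the gas phase, moves the barrier, counted from the reactant at its lowest located minimum, by 0.2 kcal/mol, which counts as about the same.

Next the basis set alone changes. That single point yields a barrier of 10.8 kcal/mol in electronic energy above the reactant at its lowest located minimum at B3LYP-D3(BJ)/def2-TZVP//B3LYP-D3(BJ)/def2-SVP in the gas phase. For the two sides it has a 0.2 kcal/mol reaction energy in electronic energy between the separate, relaxed molecules of the two sides at B3LYP-D3(BJ)/def2-TZVP//B3LYP-D3(BJ)/def2-SVP in the gas phase. Going from B3LYP-D3(BJ)/def2-SVP to B3LYP-D3(BJ)/def2-TZVP//B3LYP-D3(BJ)/def2-SVP, in electronic energy in the gas phase, moves the barrier, counted from the reactant at its lowest located minimum, by 0.1 kcal/mol, which counts as about the same.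

Two further levels replace the functional and the basis set at once. What does each of them give for this saddle point? The first yields a barrier of 13.7 kcal/mol in electronic energy above the reactant at its lowest located minimum at M06-2X/6-311+G(d,p)//B3LYP-D3(BJ)/def2-SVP in the gas phase. Its figure for the two sides is a 0.3 kcal/mol reaction energy in electronic energy between the separate, relaxed molecules of the two sides at M06-2X/6-311+G(d,p)//B3LYP-D3(BJ)/def2-SVP in the gas phase. Going from B3LYP-D3(BJ)/def2-SVP to M06-2X/6-311+G(d,p)//B3LYP-D3(BJ)/def2-SVP, in electronic energy in the gas phase, raises the barrier, counted from the reactant at its lowest located minimum, by 3.0 kcal/mol.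

The second yields a barrier of 12.2 kcal/mol in electronic energy above the reactant at its lowest located minimum at ωB97X-D/6-311+G(d,p)//B3LYP-D3(BJ)/def2-SVP in the gas phase. Its figure for the two sides is a 0.1 kcal/mol reaction energy in electronic energy between the separate, relaxed molecules of the two sides at ωB97X-D/6-311+G(d,p)//B3LYP-D3(BJ)/def2-SVP in the gas phase. Going from B3LYP-D3(BJ)/def2-SVP to ωB97X-D/6-311+G(d,p)//B3LYP-D3(BJ)/def2-SVP, in electronic energy in the gas phase, raises the barrier, counted from the reactant at its lowest located minimum, by 1.5 kcal/mol.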